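Read from the drawing, `C[C:3]([O:1][C@H:4](c1cccc(Cl)c1)[CH:9]=[CH2:7])=[CH2:6]>>C[C:3](=[O:1])[CH2:6][CH2:7]/[CH:9]=[CH:4]/c1cccc(Cl)c1` places a methyl group on C3, next to O1 and the methylene end C6, and a meta-chlorophenyl ring on C4, which also carries the vinyl unit C9-C7. As drawn, from left to right, this step is a Claisen-type [3,3]-sigmatropic rearrangement of an allyl vinyl or allyl aryl ether, sulfide or amine. C6-C7 forms and O1-C4 breaks. C3-O1 and C4-C9 rise to double bonds, and C6-C3 and C9-C7 drop to single bonds. At the saddle point the reacting atoms form a ring of six atoms, in the chair shape.

From these groups the forecaster reasoned that the methyl group would stabilise the developing carbonyl character at C3. It reasoned that the chloroaryl ring would help O1-C4 to break by delocalizing positive character on C4, and that the meta chlorine would not undo this. The barrier was expected to sit somewhat below that of the bare parent rearrangement. The forecaster reasoned that trading a carbon-oxygen single bond and a carbon-carbon double bond for a carbon-oxygen double bond and a carbon-carbon single bond should be favourable. It expected an extra gain because the new C4-C9 double bond would be conjugated with the aryl ring. The reaction energy was expected to be somewhat more negative than for a plain allyl vinyl ether.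

These expectations now need energies. What follows is electronic energy at ωB97M-V/def2-TZVP on geometries from B3LYP-D3(BJ)/def2-SVP in the gas phase, with each barrier counted from the reactant at its lowest located minimum, wherever nothing else is named. The climb to the saddle point comes out as a barrier of 30.0 kcal/mol above the reactant at its lowest located minimum, in electronic energy at ωB97M-V/def2-TZVP//B3LYP-D3(BJ)/def2-SVP in the gas phase. The blind forecast of 27.0 kcal/mol for the barrier in electronic energy above the reactant at its lowest located minimum at ωB97M-V/def2-TZVP//B3LYP-D3(BJ)/def2-SVP in the gas phase turned out 3.0 kcal/mol too low.

The starting point of that count is a choice. The minimum at the reactant end of the path offers another, and from there the calculation has a barrier of 26.3 kcal/mol above the minimum at the reactant end of the path, in electronic energy at ωB97M-V/def2-TZVP//B3LYP-D3(BJ)/def2-SVP in the gas phase.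

The choice of level comes next. One set of structures, the saddle point and the minima on both sides as optimised at B3LYP-D3(BJ)/def2-SVP, gives a barrier in electronic energy above the reactant at its lowest located minimum in the gas phase of 24.3 kcal/mol at B3LYP-D3(BJ)/def2-SVP, 23.6 kcal/mol at B3LYP/6-31G(d), 25.4 kcal/mol at PBE0-D3(BJ)/def2-TZVP, 29.0 kcal/mol at ωB97X-D/6-311+G(d,p) and 30.0 kcal/mol at ωB97M-V/def2-TZVP. Each of these can be set against the level of the geometries. In electronic energy in the gas phase, the change from B3LYP-D3(BJ)/def2-SVP to B3LYP/6-31G(d)//B3LYP-D3(BJ)/def2-SVP moves the barrier, counted from the reactant at its lowest located minimum, by 0.7 kcal/mol: the two values count as about the same. The second comparison runs the same way: in electronic energy in the gas phase, the change from B3LYP-D3(BJ)/def2-SVP to PBE0-D3(BJ)/def2-TZVP//B3LYP-D3(BJ)/def2-SVP raises the barrier, counted from the reactant at its lowest located minimum, by 1.1 kcal/mol. The third completes the set: in electronic energy in the gas phase, the change from B3LYP-D3(BJ)/def2-SVP to ωB97X-D/6-311+G(d,p)//B3LYP-D3(BJ)/def2-SVP raises the barrier, counted from the reactant at its lowest located minimum, by 4.7 kcal/mol.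

Continuum media come last. The barrier, counted from the reactant at its lowest located minimum, falls by 1.3 kcal/mol on the way from the gas phase into the SMD (solvation model based on density) continuum model of toluene, at B3LYP-D3(BJ)/def2-SVP, in electronic energy. Next, the barrier, counted from the reactant at its lowest located minimum, falls by 2.0 kcal/mol on the way from the gas phase into the SMD (solvation model based on density) continuum model of acetonitrile, at B3LYP-D3(BJ)/def2-SVP, in electronic energy. Finally, the barrier, counted from the reactant at its lowest located minimum, falls by 1.9 kcal/mol on the way from the gas phase into a conductor-like polarizable continuum model of acetonitrile, at B3LYP-D3(BJ)/def2-SVP, in electronic energy.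

The step leads to the ketone with its styrene unit. The step comes to a reaction energy of -21.8 kcal/mol between the reactant and the product, each at its lowest located minimum, in electronic energy at ωB97M-V/def2-TZVP//B3LYP-D3(BJ)/def2-SVP in the gas phase. The blind forecast of -22.0 kcal/mol for the reaction energy in electronic energy between the reactant and the product, each at its lowest located minimum at ωB97M-V/def2-TZVP//B3LYP-D3(BJ)/def2-SVP in the gas phase turned out 0.2 kcal/mol too low, which counts as a hit. The path spans a reaction energy of -24.5 kcal/mol between the minima at the two ends of the path, in electronic energy at ωB97M-V/def2-TZVP//B3LYP-D3(BJ)/def2-SVP in the gas phase. The path also carries a reaction energy of -25.6 kcal/mol between the minima at the two ends of the path, in electronic energy at B3LYP-D3(BJ)/def2-SVP in the gas phase.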